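A: Which groups sit next to the metal in this step? `CC1(C)[C@@H]2CC[C@@]1(c1nc(-c3ccccc3)no1)[C:1](=[O:5])C2.[IrH+:4]<-1<-2<-3<-45(<-[NH:6](C)CC[O:7]5)<-[c-]5([c]4([c]1([c]3([c]25C)C)C)C)C>>CC1(C)[C@@H]2CC[C@@]1(c1nc(-c3ccccc3)no1)[C@H:1]([OH:5])C2.[Ir+:4]<-1<-2<-3<-45([O:7]CC[N:6]5C)<-[c]5([c]4([c-]3(C)[c]2([c]15C)C)C)C`

B: In the starting complex Ir4 holds pentamethylcyclopentadienyl and an amino alkoxide. Iridium also holds the hydride H4, and N6 of the amino alkoxide carries H6. The charges drawn on the metal and on its ring cancel, and the complex is neutral. The partner is a ketone in a bridged bicycle, and the carbon beside C1 bears an oxadiazole with a phenyl group.

A: What happens between them?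

B: The step is the reduction of a carbonyl group by an iridium hydride and the amine bound beside it. As the drawing has it, C1-H4 and O5-H6 form, and Ir4-H4 and N6-H6 break. A neural network potential named OrbMol v2 gave both geometries and energies. At the start and at the end the two drawn molecules form a single complex.

A: The forecaster was given the drawing, the kind of step, the method and a note on the starting form, and no number. The forecaster took the methylated ring and the alkoxide oxygen O7 to push electrons onto iridium and make H4 strongly hydridic, while H6 on N6 stayed near O5 and activated the carbonyl. It pictured a concerted but uneven outer-sphere move, with H4 travelling first and H6 following soon enough to spare the neutral complex any charge separation. The forecaster judged the ketone to be the main penalty, as C1 lay in a rigid bicycle beside a quaternary carbon, and reasoned that the methyl groups of the bridge forced the methylated ring to approach from the open side. It reasoned that the electron-withdrawing oxadiazole made C1 somewhat more electrophilic and partly offset that cost. It weighed the lost iridium-hydrogen and carbonyl pi bonds against the new carbon-hydrogen and oxygen-hydrogen bonds, counted on donation from N6 and O7 to rescue the unsaturated metal, and leaned towards a mildly exothermic step. It pictured the forming carbon-hydrogen contact as well shortened but still long, and the metal-hydrogen bond as only moderately stretched.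

B: And the energies?

A: OrbMol v2 was fitted to ωB97M-V/def2-TZVPD; a small network taught at this level on similar steps corrected its electronic energies. Electronic energies contain no zero-point energy, while a hydrogen moves in this step. Numbers mean gas-phase electronic energy, measured from the starting minimum. The profile shows a climb of 16.4 kcal/mol to the saddle point. The barrier is counted from a single arrangement and conformer of the partners, and a lower one may exist. The second minimum sits 2.7 kcal/mol above the first. That leaves 13.7 kcal/mol for the reverse step. On the barrier the forecaster gave 13.0 kcal/mol, which is 3.4 kcal/mol too low. The guess for the end minus the start, -2.0 kcal/mol, proved 4.7 kcal/mol too low.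

B: What does the saddle point look like?

A: The hydride still bridges metal and carbon at the transition state, nearer to carbon, while the proton is on the move. Ir4-H4 is 1.61 Å in the first minimum and 1.88 Å at the transition state. C1-H4 is 1.26 Å at the saddle point and 1.10 Å in the second minimum. The angle Ir4-H4-C1 measures 155° in the transition state. In the first minimum N6-H6 is 1.02 Å, at the transition state 1.09 Å. In the second minimum O5-H6 comes to 0.98 Å. The saddle-point length of O5-H6 is left out, as the method fixes it less well. At the transition state the angle N6-H6-O5 comes to 167°.

B: And the carbonyl and the ligand?

A: O5-C1 is 1.20 Å in the first minimum, 1.30 Å in the transition structure and 1.41 Å in the second minimum. Ir4-N6 runs from 2.16 Å through 2.11 Å at the transition state to 1.98 Å. Ir4-O7 passes from 2.06 Å in the first minimum to 2.02 Å in the transition structure and to 1.96 Å in the second minimum.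

B: How did the forecast do on the saddle-point lengths?

A: For C1-H4 at the transition state the guess was 1.50 Å, 0.24 Å too long. For Ir4-H4 in the transition structure the forecast stood at 1.75 Å, 0.13 Å too short.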